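`C/[C:8](C1OCCO1)=[S+:1]\[O-:9].OC[C:3]#[CH:6]`

Trust nothing that the drawing does not show, and begin with what it does show. C8 carries a methyl group and a dioxolane ring, and a double bond joins it to S1. S1 bears the positive charge and holds O9, which bears the negative charge. In the partner, C3 carries a hydroxymethyl group, and C6, at the other end of the triple bond, carries a hydrogen. The hydroxyl oxygen stands one carbon away from C3 and is drawn with no new bond at all. The reaction as drawn is `C/[C:8](C1OCCO1)=[S+:1]\[O-:9].OC[C:3]#[CH:6]>>C[C@@:8]1(C2OCCO2)[S:1][O:9][C:3](CO)=[CH:6]1`. The step drawn here, read from left to right, is a 1,3-dipolar cycloaddition of a sulfine (a thiocarbonyl oxide) to an alkyne. This sulfine has two forms, and this step starts from the one with the larger group on carbon across from the oxygen; its barrier and reaction energy count from that form alone.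

Now read the product side atom by atom. C8 still holds the methyl group and the dioxolane ring, and it has gained C6 as a neighbour, so C8-C6 is a new bond. O9 has gained C3, so O9-C3 is a new bond as well. C8-S1 drops to a single bond. C6-C3 is drawn triple on the left and double on the right, and C3 keeps its hydroxymethyl group while C6 keeps its hydrogen. C8, S1, O9, C3 and C6 now close one ring.

Energies and distances lie outside any drawing, and the calculation has to supply them. Its terms need stating: unless something else is named, barriers are counted from the complex of the two partners and given in electronic energy, in the gas phase, at B3LYP-D3(BJ)/def2-SVP. For the bonds, by bond order is meant the Wiberg bond order in the IAO basis, by charge the IAO charge.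

Take the two new bonds on the climb: what do C8-C6 and O9-C3 measure there? Once 24% of the stretch of the path in which the bonds change lies behind, the electronic energy at B3LYP-D3(BJ)/def2-SVP in the gas phase has come to 18.8 kcal/mol above the complex of the two partners; C8-C6 measures 2.22 Å (bond order 0.26), O9-C3 measures 2.46 Å (0.14). And the saddle point itself, where does it lie on the way? The transition state lies at 35% of the stretch of the path in which the bonds change. How high does it stand? The calculation finds a barrier of 20.4 kcal/mol in electronic energy above the complex of the two partners at B3LYP-D3(BJ)/def2-SVP in the gas phase. Beside it stands a barrier of 28.1 kcal/mol in electronic energy above the complex of the two partners at ωB97M-V/def2-TZVP//B3LYP-D3(BJ)/def2-SVP in the gas phase.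

A sceptic wants the two bonds told apart at that spot. Which of C8-C6 and O9-C3 has come further there? At the transition state, C8-C6 is further along than O9-C3. How far have the bond changes come as a whole? Judged by how far the bond changes have come at the transition state, 32% on average (under 40% early, over 60% late), the transition state is early; the per cent of the stretch says where it lies on the way, which is another measure. Do the two bonds change together or one after the other? Along the path O9-C3 lags behind C8-C6. In the calculation, C8-C6 is half changed at 39% of the stretch of the path in which the bonds change, and O9-C3 is half changed at 61% of that stretch. Along the path the bonds change in one stage.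

Beyond the saddle point, what do C8-C6 and O9-C3 measure? Once 51% of the stretch of the path in which the bonds change lies behind, the electronic energy at B3LYP-D3(BJ)/def2-SVP in the gas phase has come to 14.7 kcal/mol above the complex of the two partners; C8-C6 measures 1.81 Å (bond order 0.72), O9-C3 measures 2.21 Å (0.41). Even so, from the point at 51% of that stretch the energy has 66.0 kcal/mol yet to fall to the minimum at the product end of the path. The calculation gives a -51.3 kcal/mol reaction energy in electronic energy between the minima at the two ends of the path at B3LYP-D3(BJ)/def2-SVP in the gas phase. The def2-SVP basis is too small for the bonds of oxidised sulfur. On the same geometries the more reliable ωB97M-V/def2-TZVP gives this step a reaction energy of -44.8 kcal/mol.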